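Exam question: starting from the structures, trace the step `O=C1CC[N+:5](=[CH2:8])[N-:4]1.C[C:9]#[C:7]c1ncco1>>C[C:9]1=[C:7](c2ncco2)[CH2:8][N:5]2CCC(=O)[N:4]21` along its path, and state where its transition state lies, how high its barrier stands and what its reaction energy comes to.

The bonds to be made are C8-C7 and N4-C9, and each of them joins one reactant to the other. The bonds that change and stay in place are C8-N5 and C7-C9: C8-N5 drops to a single bond, and the triple bond C7-C9 drops to a double bond. One reactant, `[CH2:8]=[N+:5]1CCC(=O)[N-:4]1`, is a five-membered ring that holds two neighbouring nitrogen atoms, a carbonyl group and two methylene groups. In it N5 carries the formal positive charge and the exocyclic methylene carbon C8, while N4 carries the formal negative charge and is bonded to the carbonyl carbon. So C8, N5 and N4 make a chain of three atoms, and the two ends of that chain, C8 and N4, are the atoms that take up new bonds. The other reactant, `C[C:9]#[C:7]c1ncco1`, is an alkyne: C9 bears a methyl group, and C7 bears an oxazole ring through the ring carbon that stands between its oxygen and its nitrogen. C7 goes to C8, and C9 goes to N4, so the new ring runs through C8, C7, C9, N4 and N5. The product, `CC1=C(c2ncco2)CN2CCC(=O)N12`, carries the oxazole ring on a fused pair of five-membered rings that share their two nitrogen atoms. The carbonyl group and the methyl group stand in the product as they stood in the reactants.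

The step drawn here, read from left to right, is a 1,3-dipolar cycloaddition of an azomethine imine to an alkyne.

The rest of the answer comes from following the path from the reactant end. What follows is electronic energy at B3LYP-D3(BJ)/def2-SVP in the gas phase, with each barrier counted from the complex of the two partners, wherever nothing else is named. The bond orders are of Wiberg's kind, in the IAO basis and the charges are IAO charges. The atoms to watch are C8 and C7, and N4 and C9: 24% into the stretch of the path in which the bonds change, the electronic energy at B3LYP-D3(BJ)/def2-SVP in the gas phase stands at 13.8 kcal/mol above the complex of the two partners; C8-C7 is 2.36 Å long (bond order 0.18), N4-C9 is 2.46 Å long (0.13).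

Where does the transition state lie? The transition state comes at 37% of the stretch of the path in which the bonds change. Is it early or late? Early or late is judged here by the bond orders: on average the two forming bonds have come 27% of their way at the transition state (early under 40%, late over 60%), which makes it early; the place on the way, in per cent of the stretch, is a second measure. How high is the barrier? The calculation finds a barrier that comes to 15.1 kcal/mol above the complex of the two partners, in electronic energy at B3LYP-D3(BJ)/def2-SVP in the gas phase. Beside it stands a barrier that comes to 16.7 kcal/mol above the complex of the two partners, in electronic energy at ωB97M-V/def2-TZVP//B3LYP-D3(BJ)/def2-SVP in the gas phase. Along the path the bonds change in one stage.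

Next the same four atoms, C8, C7, N4 and C9, come under view: 76% into the stretch of the path in which the bonds change, the electronic energy at B3LYP-D3(BJ)/def2-SVP in the gas phase stands at 9.6 kcal/mol below the complex of the two partners; C8-C7 is 1.61 Å long (bond order 0.90), N4-C9 is 1.85 Å long (0.73). The path goes on beyond the point at 76% of that stretch: the energy there is still 42.3 kcal/mol above the minimum at the product end of the path. The calculation gives a -51.9 kcal/mol reaction energy between the minima at the two ends of the path, in electronic energy at B3LYP-D3(BJ)/def2-SVP in the gas phase.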